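Notes on `CCCc1cc[n:6][c:9]([N:4]=[N+:1]=[N-:2])c1`, starting from the drawing. C9 is a ring carbon of a pyridine and carries the azide group through N4. Its two ring neighbours are N6, the pyridine nitrogen, and a ring carbon bearing a hydrogen. N6 has no substituent of its own: its two neighbours are C9 and another ring carbon bearing a hydrogen. The azide chain runs N4, N1, N2, with double bonds drawn along it, a formal plus charge on N1 and a formal minus charge on N2. The one other group is a straight propyl chain. It stands on the ring carbon across from N6, with one ring carbon between it and C9, and it is bonded to none of the labelled atoms.

Now count along the atoms: N6, C9, N4, N1, N2. That is a path of five atoms, so joining its two ends gives a five-membered ring. This is what happens in this step: the new bond N6-N2 forms, the free end of the azide closing onto the pyridine nitrogen. In the same step, C9-N4 gains double-bond character. Nothing breaks, no hydrogen moves, and the azide chain stays in one piece, so reactant and product are isomers.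

The product is `CCCc1cc[n:6]2[c:9](c1)[n:4][n:1][n:2]2`, a fused bicycle. The new five-membered ring holds four nitrogens, N6, N4, N1 and N2, plus the carbon C9. It shares N6 and C9 with the old six-membered ring. N6 now has three ring neighbours and sits at the fusion, and the formal charges of the azide are gone. The propyl chain stays on its ring carbon, in the six-membered ring, across from N6.

A card of this reaction's class is counted over 57 reactions that we have computed ourselves, each with a path that joins its two ends; each is, as drawn, an azide-tetrazole ring closure; all of them start from a 2-azidopyridine with a group at position 4. A barrier counts from the minimum at the reactant end of the path; all energies are electronic, at ωB97M-V/def2-TZVP//B3LYP-D3(BJ)/def2-SVP in the gas phase. Eight of ten barriers of the card lie between 19.7 kcal/mol and 20.4 kcal/mol; the median is 20.1 kcal/mol. The card's test on itself: each member is left out in turn and given the median of the others; the mean absolute error is 0.2 kcal/mol, and 100% of the estimates lie within two kcal/mol. This reaction's own estimate, made without it, is 20.1 kcal/mol. The calculation gives a barrier of 19.9 kcal/mol. This barrier lies inside the span in which eight of ten of the card's barriers lie. The estimate missed by 0.2 kcal/mol, too high; that is about as large as the card's mean error of 0.2 kcal/mol. At the saddle point, N6-N2: between 1.97 Å and 1.99 Å in eight of ten of the card's reactions, 1.98 Å by the card's estimate, 1.99 Å in the calculation. By how far its bonds have changed, this is an early transition state.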